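Which bonds change in the step `COC(=O)O[C@@H]1C[C@H:7]2[C:8](C(=O)OC)=[CH:6][C@@H:2]1[C:5](=O)[O:1]2>>COC(=O)O[C@@H]1C[CH:7]=[C:8](C(=O)OC)[CH:6]=[CH:2]1.O=[C:5]=[O:1]`, and what is its barrier?

The step drawn here, read from left to right, is a retro-Diels-Alder loss of carbon dioxide from the bicyclic adduct of a 2-pyrone and an alkene.

Three two-atom bridges join the bridgehead carbons C2 and C7, and each bridgehead carries one hydrogen. One bridge is the carbon-carbon double bond between C6 and C8, with a hydrogen on C6 and the methyl ester group on C8; the carbonyl carbon of that ester is bonded directly to C8. Another bridge is the lactone unit: C5 bears the carbonyl oxygen and is bonded to C2, while O1 links C5 to C7. The remaining bridge is saturated, with a methylene carbon bonded to C7 and, bonded to C2, a carbon that carries one hydrogen and the methyl carbonate group through its oxygen. The alkene bridge, the saturated bridge and the two bridgeheads make up a six-membered carbocycle, and the lactone unit spans it.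

Two bonds break, C2-C5 and C7-O1, and both of them tie the lactone unit to the carbocycle. That unit leaves as carbon dioxide, in which O1-C5 rises to a double bond. In the carbocycle, C2-C6 rises to a double bond and C8-C7 rises to a double bond, while C6-C8 drops to a single bond. The new ring system is a six-membered ring with two carbon-carbon double bonds, and C2, C6 and C7 each now bear one hydrogen as alkene carbons.

Counted from the reactant at its lowest located minimum: electronic energies, gas phase, geometries from B3LYP-D3(BJ)/def2-SVP throughout.

The barrier of this step: 31.7 kcal/mol at B3LYP-D3(BJ)/def2-SVP; 29.6 kcal/mol at B3LYP-D3(BJ)/def2-TZVP; the move, -2.1 kcal/mol.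

Its class, 244 steps computed alike, has a median of -2.4 kcal/mol for that change, with eight of ten from -3.0 kcal/mol to -1.9 kcal/mol: this step lies inside that span.

For a next step computed alike expect the barrier at B3LYP-D3(BJ)/def2-TZVP within 0.6 kcal/mol of its barrier at B3LYP-D3(BJ)/def2-SVP plus the class's median: of the steps counted, eight of ten or more bear that out.

With nothing added this step's barriers at B3LYP-D3(BJ)/def2-SVP and at B3LYP-D3(BJ)/def2-TZVP lie 2.1 kcal/mol apart; the sum with the median, 29.3 kcal/mol, is 0.3 kcal/mol off, within the allowance.

This step is one of the 244 steps counted. B3LYP-D3(BJ)/def2-TZVP puts this step's barrier too low: on the same geometries ωB97M-V/def2-TZVP gives 38.3 kcal/mol.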